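`C[CH:6]([CH:3]=[O:8])[CH:1](NN)[OH:7]`

With O8-H7 to form and H7-O7 and C6-C1 to break, what barrier does the step `C[CH:6]([CH:3]=[O:8])[CH:1](NN)[OH:7]>>C/[CH:6]=[CH:3]\[OH:8].NN[CH:1]=[O:7]` carry in two kinds of calculation, and where does it stand among the steps of its class?

A hydrogen-oxygen bond forms, a carbon-carbon bond breaks, a hydrogen-oxygen bond breaks, a carbon-carbon single bond becomes a double bond, a carbon-oxygen single bond becomes a double bond and a carbon-oxygen double bond becomes a single bond: this pattern the step shares with the other members of its class, steps that start from one molecule, all from two public data sets, all recomputed alike.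

In the steps of one class the same bonds change and the same ones share an atom; the members have at most 10 non-hydrogen atoms.

The reactant `C[CH:6]([CH:3]=[O:8])[CH:1]([OH:7])NN` is an open chain of C3, C6 and C1. C3 is an aldehyde carbon, double-bonded to O8 and bearing one hydrogen. C6, in the middle, bears a methyl group and one hydrogen. C1 bears one hydrogen, a hydrazino group joined through its nitrogen, and the hydroxyl oxygen O7, which holds H7. H7 passes from O7 to O8: O8-H7 forms and H7-O7 breaks. C6-C1 breaks, and the chain comes apart into two molecules. C3-C6 rises to a double bond, C3-O8 drops to a single bond and C1-O7 rises to a double bond. At the saddle point the reacting atoms O8, C3, C6, C1, O7 and H7 form a ring of six atoms. One product, `C/[CH:6]=[CH:3]\[OH:8]`, is an enol, with the methyl group on C6 and the hydroxyl group on C3 drawn cis across the new double bond. The other, `NN[CH:1]=[O:7]`, is a formyl derivative of hydrazine: C1 now bears O7 as a carbonyl oxygen, one hydrogen and the hydrazino group.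

Gas phase, electronic energies, barriers from the minimum at the reactant end of the path; the geometries come from B3LYP-D3(BJ)/def2-SVP.

At B3LYP-D3(BJ)/def2-SVP this step's barrier is 17.9 kcal/mol, at ωB97M-V/def2-TZVP 24.2 kcal/mol: a move by +6.3 kcal/mol.

The 36 steps of its class computed alike show +6.0 kcal/mol in the median for that change, eight of ten between +4.0 kcal/mol and +7.6 kcal/mol: this step lies inside that span.

The barrier at B3LYP-D3(BJ)/def2-SVP with the class's median added came within 2.0 kcal/mol of the barrier at ωB97M-V/def2-TZVP in eight of ten or more of these steps: allow for as much on a next step of the class.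

With nothing added this step's barriers at B3LYP-D3(BJ)/def2-SVP and at ωB97M-V/def2-TZVP lie 6.3 kcal/mol apart; adding the median gives 23.9 kcal/mol and leaves 0.3 kcal/mol: within the allowance.

This step belongs to the 36 steps counted.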